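`C[c:1]1[n:8][n:6][n:7](-c2ccccc2C(F)F)[n:3]1`

What does the drawing itself tell? The ring has five atoms, one carbon and four nitrogens. The carbon, C1, carries a methyl group and sits between N3 and N8. N7, next to N3, carries a phenyl ring, and the ring carbon beside that point of attachment bears a difluoromethyl group. N6 and N8 carry no substituent. The equation supplies the other side: `C[c:1]1[n:8][n:6][n:7](-c2ccccc2C(F)F)[n:3]1>>C[C:1]#[N+:3][N-:7]c1ccccc1C(F)F.[N:8]#[N:6]`. The step drawn here, read from left to right, is a loss of dinitrogen from a 2-substituted tetrazole to a nitrile imine.

Counting the changes takes only the drawing. C1-N8 breaks and N7-N6 breaks. N6 and N8 leave as dinitrogen. C1, N3 and N7 stay joined in an open chain, with a positive formal charge on N3 and a negative one on N7, and the methyl and aryl groups stay on the atoms that carried them.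

What the drawing cannot supply is an energy. How high is the saddle point between these two sides, and how much does that number depend on the level at which it is taken? The saddle point and the minima on both sides were optimised at B3LYP-D3(BJ)/def2-SVP, and each other level is a single point on those structures. What follows is electronic energy at B3LYP-D3(BJ)/def2-SVP in the gas phase, with each barrier counted from the reactant at its lowest located minimum, wherever nothing else is named. A sceptic starts with the optimising level itself, where the calculation arrives at a barrier that comes to 38.5 kcal/mol above the reactant at its lowest located minimum, in electronic energy at B3LYP-D3(BJ)/def2-SVP in the gas phase. Is that figure tied to its level? A single point at the saddle point and at the minima yields a barrier that comes to 46.7 kcal/mol above the reactant at its lowest located minimum, in electronic energy at ωB97M-V/def2-TZVP//B3LYP-D3(BJ)/def2-SVP in the gas phase. The next single point brings a barrier that comes to 46.6 kcal/mol above the reactant at its lowest located minimum, in electronic energy at ωB97X-D/def2-TZVP//B3LYP-D3(BJ)/def2-SVP in the gas phase.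

What, then, lies between the two ends of the equation? The optimising level returns a reaction energy of 18.1 kcal/mol between the separate, relaxed molecules of the two sides, in electronic energy at B3LYP-D3(BJ)/def2-SVP in the gas phase. Next comes a reaction energy of 18.9 kcal/mol between the separate, relaxed molecules of the two sides, in electronic energy at ωB97M-V/def2-TZVP//B3LYP-D3(BJ)/def2-SVP in the gas phase. The remaining single point brings a reaction energy of 18.1 kcal/mol between the separate, relaxed molecules of the two sides, in electronic energy at ωB97X-D/def2-TZVP//B3LYP-D3(BJ)/def2-SVP in the gas phase.

How large is the shift in the barrier at each single point, measured against the optimising level? Taking the levels in the same order, from B3LYP-D3(BJ)/def2-SVP to ωB97M-V/def2-TZVP//B3LYP-D3(BJ)/def2-SVP the barrier, counted from the reactant at its lowest located minimum, rises by 8.2 kcal/mol; both barriers are in electronic energy in the gas phase. For the remaining level, from B3LYP-D3(BJ)/def2-SVP to ωB97X-D/def2-TZVP//B3LYP-D3(BJ)/def2-SVP the barrier, counted from the reactant at its lowest located minimum, rises by 8.1 kcal/mol; both barriers are in electronic energy in the gas phase.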